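`COc1ccc([C:2]2=[C:1](C)[CH2:6][N:4]=[N:7][CH2:8]2)cc1>>COc1ccc([C:2]([C:1](C)=[CH2:6])=[CH2:8])cc1.[N:4]#[N:7]`

`CCOC(=O)[C:2]1=[C:1](C)[CH2:6][N:4]=[N:7][CH2:8]1>>CCOC(=O)[C:2]([C:1](C)=[CH2:6])=[CH2:8].[N:4]#[N:7]`

One class holds both reactions shown: taken from left to right as drawn, either one is a retro-Diels-Alder loss of dinitrogen from a 3,6-dihydropyridazine to a diene.

One swap on C2 separates the two drawings: a 4-methoxyphenyl group in the 4-methoxyphenyl member, an ethoxycarbonyl group in the ethoxycarbonyl member. Each left-hand side is one molecule, a six-membered ring with two neighbouring nitrogens joined by a double bond and a second double bond between two ring carbons. Each right-hand side is two molecules: an open-chain diene and dinitrogen.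

Same bookkeeping for both members. C6-N4 breaks and C8-N7 breaks, and those are the two bonds that go. N7-N4 rises to a triple bond, which gives the dinitrogen. C6-C1 rises to a double bond and C2-C8 rises to a double bond, making C6 and C8 the two methylene ends of the diene. C1-C2 drops to a single bond and links the two double bonds of the diene.

Now where the group sits. On the left it is on C2, a ring carbon double-bonded to C1 and singly bonded to C8, and C8 is the carbon that carries the breaking C8-N7 bond. The group therefore stands on an atom whose bonds change, and next to an atom that parts from nitrogen. On the right it is on C2 again, now the inner diene carbon, singly bonded to C1 and double-bonded to C8. The atom attached to C2 is an aryl ring carbon in the 4-methoxyphenyl member and the carbonyl carbon in the ethoxycarbonyl member.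

Which member has the lower, that is the more negative, reaction energy is said only for differences above 1.0 kcal/mol; one definition serves both members: right-hand side less left-hand side, taken between the separate, relaxed molecules of the two sides; structures are not part of the comparison: reactants and products are those optimised at B3LYP-D3(BJ)/def2-SVP for both levels; the reaction energies compared are electronic ones, for the gas phase.

Taken at B3LYP-D3(BJ)/def2-SVP, the reaction energy is -28.7 kcal/mol in the 4-methoxyphenyl member's case and -25.8 kcal/mol in the ethoxycarbonyl member's, so that the 4-methoxyphenyl member lies 2.9 kcal/mol lower.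

At B3LYP-D3(BJ)/def2-TZVP, -34.9 kcal/mol is computed as the reaction energy of the 4-methoxyphenyl member, -32.1 kcal/mol as that of the ethoxycarbonyl member; the 4-methoxyphenyl member's reaction energy is the lower of the two, by 2.8 kcal/mol.

The difference, the ethoxycarbonyl member's reaction energy less the 4-methoxyphenyl member's, is itself a reaction energy: that of a formal exchange, the ethoxycarbonyl member's reaction run forwards and the 4-methoxyphenyl member's run backwards.

On going from B3LYP-D3(BJ)/def2-SVP to B3LYP-D3(BJ)/def2-TZVP the reaction energy of the 4-methoxyphenyl member shifts by -6.2 kcal/mol, the one of the ethoxycarbonyl member by -6.3 kcal/mol; the difference reads +2.9 kcal/mol at B3LYP-D3(BJ)/def2-SVP and +2.8 kcal/mol at B3LYP-D3(BJ)/def2-TZVP and so changes by 0.1 kcal/mol.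

From 253 reactions of this class 315 pairs were formed and counted: a reaction energy shifts by 6.1 kcal/mol in the median, a difference by 0.3 kcal/mol (sizes only); eight in ten differences change by 0.7 kcal/mol at most; a lower member can be named at B3LYP-D3(BJ)/def2-SVP in 240 pairs: at B3LYP-D3(BJ)/def2-TZVP the same member is lower in 224, the other in none, and the call is too close in 16; this pair is part of that count.

Given a further pair from this class, carry the difference at B3LYP-D3(BJ)/def2-SVP over unchanged; eight times out of ten the difference at B3LYP-D3(BJ)/def2-TZVP lies within 0.7 kcal/mol of that; the lower member stays the lower in 224 of 240 pairs that can be ranked; the 0.3 kcal/mol of a difference compares with 6.1 kcal/mol for a reaction energy on its own: at least double; the counts compare one setting with the other and give no verdict on either level.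

For this pair the rule is off by 0.1 kcal/mol, a miss within the 0.7 kcal/mol that covers eight pairs in ten; the 4-methoxyphenyl member stays the lower member, at B3LYP-D3(BJ)/def2-SVP and at B3LYP-D3(BJ)/def2-TZVP.

How often such an estimate holds was counted on some computed cases of the class; for further cases it may hold less often.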